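`CCOc1ccccc1[C:5]1=[CH:4][C:8](=[O:6])[C:2](=[O:3])[O:9]1`

An aryl group, a phenyl ring with an ethoxy group on the carbon ortho to the point of attachment, sits on C5 of the reactant; C5 is also bonded to the ring oxygen O9 and to C4, which carries one hydrogen: `CCOc1ccccc1[C:5]1=[CH:4][C:8](=[O:6])[C:2](=[O:3])[O:9]1>>CCOc1ccccc1[C:5]([CH:4]=[C:8]=[O:6])=[O:9].[C-:2]#[O+:3]`. The step drawn here, read from left to right, is a loss of carbon monoxide from a furan-2,3-dione to an alpha-oxoketene. The reactant is a five-membered ring of C5, C4, C8, C2 and O9, with a double bond between C4 and C5. C8 and C2 are adjacent carbonyl carbons, C8 bearing O6 and C2 bearing O3, and O9 links C2 to C5. Two bonds break, O9-C2 and C2-C8, and both belong to C2, which leaves the ring with O3 as carbon monoxide. That product is drawn with a negative formal charge on C2 and a positive one on O3, and C2-O3, a double bond in the reactant, is a triple bond in it. O9-C5 rises to a double bond, which makes O9 a carbonyl oxygen. C4-C5 drops to a single bond. C8-C4 rises to a double bond, and C8 becomes the central carbon of the ketene unit, with double bonds to C4 and O6. In the open-chain product, C4 links the C5 carbonyl to this ketene carbon. Every structure stays as optimised in the gas phase; a solvent model changes the energy alone; barriers are told in electronic energy, at B3LYP-D3(BJ)/def2-SVP; the zero of every barrier is the reactant at its lowest located minimum. For this step a barrier of 30.9 kcal/mol in the gas phase stands beside one of 32.9 kcal/mol in a conductor-like polarizable continuum model of toluene: the change of medium shifts the barrier by +2.0 kcal/mol. Across the 368 steps counted in this class, the median of the shifts is +1.7 kcal/mol, and +0.9 kcal/mol to +2.0 kcal/mol is the span of eight in ten; this step belongs to those counted and lies at the upper edge of that span. For a further step that belongs to this class, the estimate of the barrier in the conductor-like model of toluene is the value in the gas phase plus 1.7 kcal/mol; the margin that goes with the estimate is 0.8 kcal/mol (so far does the span reach from its median); the margin takes up the spread of the shift: how near a continuum model comes to a real solvent is another matter. This step's barrier by the rule is 30.9 kcal/mol plus 1.7 kcal/mol, which is 32.6 kcal/mol; computed in the conductor-like model of toluene, the barrier is 32.9 kcal/mol; the two lie 0.3 kcal/mol apart, inside the margin; with nothing added the gap would be 2.0 kcal/mol.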